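Student: When people quote "the barrier" for this four-membered ring giving off carbon dioxide, which number do they mean?

Tutor: Start with the drawing, `CC(=O)c1ccc([C@H:3]2[CH2:7][C:4](=O)[O:2]2)cc1`. The ring holds four atoms: C3, C7, C4 and O2. C3 carries one hydrogen and the benzene ring, with the acetyl group para to it. C7 is a methylene, C4 is the carbonyl carbon, and O2 is the ring oxygen bonded to C4. Two bonds break, C7-C4 and C3-O2. C7-C3 rises to a double bond in `C=Cc1ccc(C(C)=O)cc1`, and O2-C4 rises to a double bond in `O=C=O`. How high is the saddle point on the way there, and how many correct numbers can that one height have?

Let us fix a convention: unless something else is named, an energy here is an electronic energy at ωB97M-V/def2-TZVP on geometries from B3LYP-D3(BJ)/def2-SVP in the gas phase, and a barrier is counted from the reactant at its lowest located minimum. On that footing the calculation gives a 40.3 kcal/mol barrier in electronic energy above the reactant at its lowest located minimum at ωB97M-V/def2-TZVP//B3LYP-D3(BJ)/def2-SVP in the gas phase.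

Now go from one kind of energy to the next. Zero-point energy is the vibrational energy that a molecule retains even in its vibrational ground state. Include it and the step has a 37.8 kcal/mol barrier in electronic energy with zero-point energy above the reactant at its lowest located minimum at ωB97M-V/def2-TZVP//B3LYP-D3(BJ)/def2-SVP in the gas phase. Next comes a 38.1 kcal/mol barrier in enthalpy above the reactant at its lowest located minimum at ωB97M-V/def2-TZVP//B3LYP-D3(BJ)/def2-SVP in the gas phase. Free energy is the next kind, and here we meet a 37.3 kcal/mol barrier in free energy (harmonic, 1 atm) above the reactant at its lowest located minimum at ωB97M-V/def2-TZVP//B3LYP-D3(BJ)/def2-SVP in the gas phase. Treat the low modes differently and the step shows a 37.5 kcal/mol barrier in free energy (low modes after Grimme, 1 atm) above the reactant at its lowest located minimum at ωB97M-V/def2-TZVP//B3LYP-D3(BJ)/def2-SVP in the gas phase. Change the standard state as well and we arrive at a 37.5 kcal/mol barrier in free energy (low modes after Grimme, 1 M) above the reactant at its lowest located minimum at ωB97M-V/def2-TZVP//B3LYP-D3(BJ)/def2-SVP in the gas phase.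

Where does the count start? Everything so far starts from the reactant at its lowest located minimum. The path also has a minimum of its own at the reactant end. Here the step has a 40.3 kcal/mol barrier in electronic energy above the minimum at the reactant end of the path at ωB97M-V/def2-TZVP//B3LYP-D3(BJ)/def2-SVP in the gas phase.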